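The question is how the barrier of this elimination responds when a trifluoromethyl group on the side chain is exchanged for an acetoxymethyl group. The answer starts from the structures. In `CS[C:4](=[S:7])[O:3][C:2](C)(CC(F)(F)F)[CH3:9]`, C2 bears O3, a methyl group, the methyl carbon C9 that holds H9, and a methylene group carrying the trifluoromethyl group. O3 links C2 to C4, and C4 bears the thione sulfur S7 and a methylthio group. In `CS[C:4](=[S:7])[O:3][C:2](C)(CCOC(C)=O)[CH3:9]` the same methylene carries the acetoxymethyl group. Both groups sit on that methylene, one carbon away from C2, and that methylene neither gains nor loses a bond.

The reaction of the trifluoromethyl member is `CS[C:4](=[S:7])[O:3][C:2](C)(CC(F)(F)F)[CH3:9]>>CS[C:4]([SH:7])=[O:3].C[C:2](CC(F)(F)F)=[CH2:9]`, and the acetoxymethyl member changes the same bonds. H9-S7 forms, H9-C9 breaks and C2-O3 breaks, while C9-C2 rises to a double bond, O3-C4 rises to a double bond and C4-S7 drops to a single bond. The reacting atoms S7, H9, C9, C2, O3 and C4 form a ring of six atoms at the transition state.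

The forecaster reasoned that C2-O3 would break ahead of the proton transfer and that C2 would carry developing positive charge. It reasoned that the trifluoromethyl group would pull strongly on that charge and that the acetoxymethyl group would withdraw more weakly. The forecaster concluded that the acetoxymethyl member would have the lower barrier and that the intervening methylene would damp the difference.

Unless something else is named, an energy here is an electronic energy at ωB97M-V/def2-TZVP on geometries from B3LYP-D3(BJ)/def2-SVP in the gas phase and a barrier is counted from the reactant at its lowest located minimum. On the order of the two members, the blind forecast that the acetoxymethyl member would have the lower barrier holds: the barrier in electronic energy above the reactant at its lowest located minimum at ωB97M-V/def2-TZVP//B3LYP-D3(BJ)/def2-SVP in the gas phase for the trifluoromethyl member, 36.0 kcal/mol, is higher than that for the acetoxymethyl member, 32.4 kcal/mol. The blind forecast of 1.5 kcal/mol for the gap by which the acetoxymethyl member would lie below the other, both barriers taken in electronic energy above the reactant at its lowest located minimum at ωB97M-V/def2-TZVP//B3LYP-D3(BJ)/def2-SVP in the gas phase, came out 2.1 kcal/mol too small. With the exchange of the two groups, the barrier in electronic energy above the reactant at its lowest located minimum at ωB97M-V/def2-TZVP//B3LYP-D3(BJ)/def2-SVP in the gas phase of the acetoxymethyl member lies 3.6 kcal/mol below that of the trifluoromethyl member.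

Next come the two transition states. Bond orders are Wiberg bond orders in the IAO basis and charges are IAO charges, at B3LYP-D3(BJ)/def2-SVP. The group hangs next to C2, and the bond at C2 to ask about is C2-O3. The two members are about the same in the share of its change in bond order that C2-O3 has made, the charge on H9, the charge on C9 and the charge on O3, all at the transition state. At the transition state of the trifluoromethyl member, C2-O3 is further along than H9-S7, and C2-O3 is further along than H9-C9 at the transition state of the trifluoromethyl member. C2-O3 is further along than H9-S7 at the transition state of the acetoxymethyl member, and at the transition state of the acetoxymethyl member, H9-C9 is less advanced than C2-O3.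

The hydrogen H9 comes next. Its bond to the methyl carbon is H9-C9, and the share of its change in bond order that H9-C9 has made at the transition state of the trifluoromethyl member, 37%, is larger than that at the transition state of the acetoxymethyl member, 29%. Its new bond to sulfur is H9-S7, and the share of its change in bond order that H9-S7 has made at the transition state of the acetoxymethyl member, 23%, is smaller than that at the transition state of the trifluoromethyl member, 32%. Along the path, the transition state is central in both members. For the products, the reaction energy in electronic energy between the separate, relaxed molecules of the two sides at ωB97M-V/def2-TZVP//B3LYP-D3(BJ)/def2-SVP in the gas phase for the acetoxymethyl member, 12.8 kcal/mol, is higher than that for the trifluoromethyl member, 11.0 kcal/mol.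

Two reacting atoms remain. At C2, the charge on C2 at the transition state of the acetoxymethyl member, 0.27 e, is more positive than that at the transition state of the trifluoromethyl member, 0.24 e. On the sulfur side, the charge on S7 at the transition state of the acetoxymethyl member, -0.26 e, is more negative than that at the transition state of the trifluoromethyl member, -0.21 e.

Does the charge on S7 at the transition state go along with the barrier here?

In this pair the lower barrier in electronic energy above the reactant at its lowest located minimum at ωB97M-V/def2-TZVP//B3LYP-D3(BJ)/def2-SVP in the gas phase goes with the more negative charge on S7 at the transition state.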